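`N#C[c:6]1[cH:1][cH:3]o[cH:9]1.C1CC1[CH:8]=[O:4]`

I start with the ring in which the bonds change. Six atoms: C3, C1, C6, C9, O4, C8. Four of them come from the furan `N#C[c:6]1[cH:1][cH:3]o[cH:9]1`, which carries a cyano group on C6. The other two are the carbonyl carbon and oxygen of the aldehyde `[O:4]=[CH:8]C1CC1`, whose C8 bears a cyclopropyl ring. With labels the whole step is `N#C[c:6]1[cH:1][cH:3]o[cH:9]1.C1CC1[CH:8]=[O:4]>>N#C[C:6]1=[CH:1][C@@H:3]2O[C@H:9]1[O:4][C@@H:8]2C1CC1`.

I read the changes off the drawings. C3-C8 forms. C9-O4 forms. C8-O4 drops to a single bond. C1-C6 rises to a double bond. C1-C3 and C6-C9 drop to single bonds. The product `N#C[C:6]1=[CH:1][C@@H:3]2O[C@H:9]1[O:4][C@@H:8]2C1CC1` is bicyclic, with the furan oxygen bridging C3 and C9. The transition state is endo.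

Now the questions. How high is the saddle point? And how does that height depend on the kind of energy in which I quote it? One saddle point, several honest numbers. I need a convention before any number. I fix it now: barriers are counted from the separated molecules; unless something else is named they are given in electronic energy, in the gas phase, at ωB97M-V/def2-TZVP//B3LYP-D3(BJ)/def2-SVP.

I begin with the bare quantity. The calculation finds a 29.0 kcal/mol barrier in electronic energy above the separated molecules at ωB97M-V/def2-TZVP//B3LYP-D3(BJ)/def2-SVP in the gas phase.

Next step along the ladder, the vibrational ground level. Here going from electronic energy to electronic energy with zero-point energy at B3LYP-D3(BJ)/def2-SVP in the gas phase raises the barrier, counted from the separated molecules, by 1.4 kcal/mol. The saddle point then stands at a 30.3 kcal/mol barrier in electronic energy with zero-point energy above the separated molecules at ωB97M-V/def2-TZVP//B3LYP-D3(BJ)/def2-SVP in the gas phase.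

Then the thermal terms. For these, going from electronic energy to enthalpy at B3LYP-D3(BJ)/def2-SVP in the gas phase moves the barrier, counted from the separated molecules, by 0.6 kcal/mol, which counts as about the same. In that kind I quote a 29.6 kcal/mol barrier in enthalpy above the separated molecules at ωB97M-V/def2-TZVP//B3LYP-D3(BJ)/def2-SVP in the gas phase.

Now the step I care about, since two molecules become one species at the saddle point. What does the free energy do? Computed, going from electronic energy to free energy (harmonic, 1 atm) at B3LYP-D3(BJ)/def2-SVP in the gas phase raises the barrier, counted from the separated molecules, by 14.4 kcal/mol. I note the result and move on: a 43.4 kcal/mol barrier in free energy (harmonic, 1 atm) above the separated molecules at ωB97M-V/def2-TZVP//B3LYP-D3(BJ)/def2-SVP in the gas phase.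

The soft vibrations are the next choice. What happens when they are handled differently? With that treatment going from electronic energy to free energy (low modes after Grimme, 1 atm) at B3LYP-D3(BJ)/def2-SVP in the gas phase raises the barrier, counted from the separated molecules, by 15.0 kcal/mol. The optimised saddle point then gives a 43.9 kcal/mol barrier in free energy (low modes after Grimme, 1 atm) above the separated molecules at ωB97M-V/def2-TZVP//B3LYP-D3(BJ)/def2-SVP in the gas phase.

One choice remains, the standard state. For a free energy of dissolved species, the standard state is the agreed reference concentration of one mole per litre for every solute, in place of the reference pressure used for a gas. I apply it to the harmonic number and get a 41.5 kcal/mol barrier in free energy (harmonic, 1 M) above the separated molecules at ωB97M-V/def2-TZVP//B3LYP-D3(BJ)/def2-SVP in the gas phase. I apply it to the other treatment as well, and the same saddle point is quoted as a 42.0 kcal/mol barrier in free energy (low modes after Grimme, 1 M) above the separated molecules at ωB97M-V/def2-TZVP//B3LYP-D3(BJ)/def2-SVP in the gas phase.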